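Start with me at the reactant end of the path, before any bond has started to change: `c1ccc([C:7]2=[CH:1][C:4](=[O:3])[C:5](=[O:9])[O:8]2)c(C2CC2)c1>>c1ccc([C:7]([CH:1]=[C:4]=[O:3])=[O:8])c(C2CC2)c1.[C-:5]#[O+:9]`. As drawn, from left to right, this step is a loss of carbon monoxide from a furan-2,3-dione to an alpha-oxoketene. What do you have in front of you? The reactant, `[O:3]=[C:4]1[CH:1]=[C:7](c2ccccc2C2CC2)[O:8][C:5]1=[O:9]`, is built on a five-membered ring of one oxygen and four carbons. Walk round it by label. O8 is the ring oxygen, bonded to C7 and to C5. C5 carries O9 as a carbonyl oxygen and is bonded to C4. C4 carries O3, also as a carbonyl oxygen, and is bonded to C1. C1 has a double bond to C7, and C7 takes you back to O8.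

What else stands at the reacting atoms? C7 carries a benzene ring, and the ring carbon next to the point of attachment carries a cyclopropyl group. C1 carries one hydrogen. C4 and C5 carry nothing beyond their carbonyl oxygens, and these two carbonyl carbons are direct neighbours.

Now look at the other end. The small product, `[C-:5]#[O+:9]`, is carbon monoxide, made of C5 and O9. The large product, `[O:3]=[C:4]=[CH:1][C:7](=[O:8])c1ccccc1C1CC1`, is the alpha-oxoketene, an open chain. In it, C7 carries the benzene ring and O8, now a carbonyl oxygen. C7 is bonded to C1, which still has its hydrogen, and C1 is bonded to C4, with O3 at the end of the chain.

Which bonds have to change to get from one end to the other? Two bonds break, and both of them are at C5. O8-C5 breaks, and the ring opens at its oxygen. C5-C4 breaks, and C5 leaves with O9. As drawn, no new bond forms between atoms that were apart. The bonds that stay change their order instead. C5-O9 rises to a triple bond. O8-C7 rises to a double bond. C1-C7 drops to a single bond. C4-C1 rises to a double bond.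

So one ring comes apart into two molecules, and the double bond of the ring moves along the chain. How far have the two breaking bonds come when the path crosses its saddle point? And where does this step stand among the others of its class?

A bond's progress is the share made of its change in Wiberg bond order from end to end of the path; the energies, electronic, in the gas phase, at B3LYP-D3(BJ)/def2-SVP, count from the minimum at the reactant end of the path. 27.6 kcal/mol up to the saddle point, +18.5 kcal/mol from end to end of the path. At the saddle point O8-C5 measures 2.06 Å (bond order 0.26) and C5-C4 measures 2.08 Å (bond order 0.36). 67%: so far, on the mean, the two breaking bonds have come at the saddle point; over 158 steps of the class, computed alike, the median is 69%, and the middle eight tenths run from 65% to 74%: this step lies inside that span. Of these steps the half with a reaction energy of +18.8 kcal/mol or under has its saddle points at a median of 67%, the other half at 72%: in this class the bonds have come less far at the saddle points of the less uphill steps; this step is of the less uphill half. Beside two other classes computed alike, from the most downhill on, each with its median reaction energy and the median of how far the bonds have come at its saddle points: a 1,3-dipolar cycloaddition of an azimine to an alkyne, 158 steps: -51.5 kcal/mol, 30%; a [3,3]-sigmatropic rearrangement of an allylic imidate to an amide (the Overman type), 90 steps: -19.1 kcal/mol, 45%; this step's class, 158 steps: +18.8 kcal/mol, 69%. Over the steps of this step's class the bond in O8-C5's place is the further along at the saddle point in 78 of every 100, the one in C5-C4's place in 0; in 22 the two are level or no call can be made; in this step O8-C5 is the further along. On a next step of this step's class allow for 5 points to either side of the class's median: eight of ten or more of its steps lie within that; less far the less uphill that next step is.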